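Which groups sit on the reacting atoms can be read straight off the reaction as drawn: `C[n:4]1[n:8][c:1](-c2cccc(Cl)c2)[o:3][c:6]1=O>>C[N-:4][N+:8]#[C:1]c1cccc(Cl)c1.O=[C:6]=[O:3]`. The step drawn here, read from left to right, is a loss of carbon dioxide from a 1,3,4-oxadiazol-2(3H)-one to a nitrile imine.

What does each atom of the reactant carry? C1 bears a meta-chlorophenyl group and is bonded to N8 and O3. N4 bears a methyl group and is bonded to N8 and C6. C6 bears a carbonyl oxygen outside the ring and is bonded to O3 and N4. The five atoms C1, O3, C6, N4 and N8 make up a five-membered ring.

Which bonds break? Two do, C1-O3 and N4-C6, and the ring opens.

What becomes of the piece that leaves? C6 departs with O3 and the carbonyl oxygen as carbon dioxide, `O=[C:6]=[O:3]`, and C6-O3 rises to a double bond.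

What is drawn for the other product? It is the open chain `C[N-:4][N+:8]#[C:1]c1cccc(Cl)c1`. N4 has a formal negative charge, N8 has a formal positive charge, and C1-N8 is drawn as a triple bond.

One level serves throughout, B3LYP-D3(BJ)/def2-SVP, and the energies are electronic; the structures are the gas-phase ones throughout, and a solvent model is laid on them in single-point calculations; every barrier is taken from the reactant at its lowest located minimum. For this step a barrier of 55.4 kcal/mol in the gas phase stands beside one of 53.7 kcal/mol in a conductor-like polarizable continuum model of toluene, a shift of -1.7 kcal/mol with the change of medium. Taking the 111 counted steps of the class together, a median shift of -2.1 kcal/mol is found, and a span of -2.8 kcal/mol to -1.4 kcal/mol for eight of ten; this step belongs to those counted and lies within that span. As for a further step of this class, the estimate of the barrier in the conductor-like model of toluene is the value in the gas phase less 2.1 kcal/mol, plus or minus 0.7 kcal/mol, the span's greatest distance from the median; the margin is on the shift alone, not on how true the continuum model is. On the present step 55.4 kcal/mol less 2.1 kcal/mol comes out at 53.3 kcal/mol; the barrier computed in the conductor-like model of toluene is 53.7 kcal/mol; the gap, 0.4 kcal/mol, lies inside the margin; without the 2.1 kcal/mol of the rule the gap is 1.7 kcal/mol.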